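Take the step as drawn: `c1ccc(-[c:9]2o[cH:8][cH:7][cH:4]2)cc1.FC[CH:3]=[O:6]>>FC[C@@H:3]1[C@@H:8]2O[C@@:9](c3ccccc3)([CH:4]=[CH:7]2)[O:6]1`. The phenyl group sits on C9, right next to the ring oxygen of the furan. C8, on the other side of that oxygen, carries a hydrogen and no other group, and C7 and C4 each carry a hydrogen too. In the aldehyde, C3 carries a hydrogen and the fluoromethyl group, and O6 is the carbonyl oxygen.

The step drawn here, read from left to right, is a hetero-Diels-Alder reaction of a diene with a heterodienophile.

Two bonds form, C8-C3 and C9-O6, so the aldehyde carbon lands on the ring carbon with the hydrogen and the aldehyde oxygen lands on the ring carbon with the phenyl group. C3-O6 drops to a single bond, and so do C8-C7 and C4-C9, while C7-C4 rises to a double bond. The furan oxygen remains as a bridge in the product.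

The saddle point of this step is exo, with its reacting atoms in a ring of six atoms. It and the minima on both sides were optimised at B3LYP-D3(BJ)/def2-SVP in the gas phase. Every other level is a single point on those structures. How high is the barrier at each level, what is the reaction energy, and how far does each single point stand from the level of the optimisation?

Energies are given in electronic energy at B3LYP-D3(BJ)/def2-SVP in the gas phase and a barrier is counted from the separated molecules, unless something else is named. On those structures the calculation gives a barrier that comes to 18.2 kcal/mol in electronic energy above the separated molecules at B3LYP-D3(BJ)/def2-SVP in the gas phase. The first single point returns a barrier that comes to 16.7 kcal/mol in electronic energy above the separated molecules at B3LYP-D3(BJ)/6-31G(d)//B3LYP-D3(BJ)/def2-SVP in the gas phase. The second single point yields a barrier that comes to 21.7 kcal/mol in electronic energy above the separated molecules at B3LYP-D3(BJ)/def2-TZVP//B3LYP-D3(BJ)/def2-SVP in the gas phase.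

Now the reaction energies, from the separate furan and aldehyde to the bridged product. The level of the optimisation gives a reaction energy of 4.8 kcal/mol in electronic energy between the separate, relaxed molecules of the two sides at B3LYP-D3(BJ)/def2-SVP in the gas phase. The first single point returns a reaction energy of 3.1 kcal/mol in electronic energy between the separate, relaxed molecules of the two sides at B3LYP-D3(BJ)/6-31G(d)//B3LYP-D3(BJ)/def2-SVP in the gas phase. The second single point yields a reaction energy of 9.8 kcal/mol in electronic energy between the separate, relaxed molecules of the two sides at B3LYP-D3(BJ)/def2-TZVP//B3LYP-D3(BJ)/def2-SVP in the gas phase.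

Now the shifts in the barrier, one basis set after another. With B3LYP-D3(BJ)/def2-SVP as the reference, B3LYP-D3(BJ)/6-31G(d)//B3LYP-D3(BJ)/def2-SVP gives a barrier, counted from the separated molecules, that is 1.5 kcal/mol lower, in electronic energy in the gas phase. For the remaining single point, with B3LYP-D3(BJ)/def2-SVP as the reference, B3LYP-D3(BJ)/def2-TZVP//B3LYP-D3(BJ)/def2-SVP gives a barrier, counted from the separated molecules, that is 3.5 kcal/mol higher, in electronic energy in the gas phase. Outside that comparison, ωB97M-V/def2-TZVP, which benchmarks usually find more accurate, gives this step a reaction energy of -0.7 kcal/mol on the same geometries.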